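How far along its path does the saddle point lie in this step, `CC(C)Oc1cc[c:1]([N:4]=[N+:3]=[N-:9])[n:7]c1>>CC(C)Oc1cc[c:1]2[n:4][n:3][n:9][n:7]2c1`, and how does that stand among steps of its kind?

Start with the bonds that have to be made and broken. One bond has to be made, N7-N9, and it joins the ring nitrogen N7 to the terminal nitrogen N9 of the azide group. Nothing has to be broken as drawn: every connection of the reactant is still there in the product. Read both sides of the arrow with that one new bond in mind.

As drawn, from left to right, this step is an azide-tetrazole ring closure.

Now take the structures atom by atom. The reactant, `CC(C)Oc1cc[c:1]([N:4]=[N+:3]=[N-:9])[n:7]c1`, is a pyridine: a six-membered ring of five carbons and one nitrogen, here carrying two substituents. One is an azide group and the other is an isopropoxy group. The azide group is a chain of three nitrogens, N4, N3 and N9, attached to the ring through N4, which is bonded to C1. The chain is drawn with two double bonds, one on each side of N3, and N3 carries the formal positive charge while N9 carries the formal negative charge. C1 is the ring carbon next to N7, so the chain and the ring nitrogen stand on neighbouring ring atoms. Apart from the chain, C1 bears no substituent, and N7 bears none at all. The other ring neighbour of N7 is a carbon with one hydrogen. The isopropoxy group sits on the ring carbon two ring bonds from N7 and three ring bonds from C1.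

The product, `CC(C)Oc1cc[c:1]2[n:4][n:3][n:9][n:7]2c1`, has the same atoms. With N7 bonded to N9, the chain has closed on itself: C1, N4, N3, N9 and N7 make up a five-membered ring of one carbon and four nitrogens. This ring is fused to the six-membered ring, and the two rings share C1 and N7. C1-N4 and N3-N9 appear in both drawings, and in the product both lie inside the new ring. The product is drawn with no formal charges. The isopropoxy group stands on the same ring carbon at both ends of the arrow.

Counted from the minimum at the reactant end of the path, the energies are electronic, at B3LYP-D3(BJ)/def2-SVP in the gas phase; how far a bond has come is measured by the share made of its change in Wiberg bond order from end to end of the path. This step's barrier is 20.8 kcal/mol and its reaction energy +0.9 kcal/mol. The saddle point in numbers: N7-N9 1.97 Å (bond order 0.46). 37%: so far the forming bond has come at the saddle point; over 382 steps of the class, computed alike, the median is 36%, and the middle eight tenths run from 23% to 39%: this step lies inside that span. Of these steps the half with a reaction energy of +0.9 kcal/mol or under has its saddle points at a median of 25%, the other half at 38%: in this class the bonds have come less far at the saddle points of the steps with the lower reaction energies; this step is of the half with the lower reaction energies. From class to class: of the 87 classes computed alike, the third whose median reaction energies are the most downhill (-107.9 kcal/mol to -31.5 kcal/mol) has its classes' saddle points at a median of 27%, the middle third 39%, the third at the uphill end (-9.5 kcal/mol to +39.7 kcal/mol) 51%; this step's class, at +0.9 kcal/mol, is of the last third; for related steps textbooks know this direction, the more downhill the earlier the saddle point, as the Hammond postulate. Within 13 points of the median of this step's class: there lie eight of ten or more of its steps, and so much a next step of the class has to allow for; less far the lower that next step's reaction energy. B3LYP-D3(BJ)/def2-SVP puts this step's reaction energy too high: on the same geometries ωB97M-V/def2-TZVP gives -5.3 kcal/mol. In electronic energy the step is therefore downhill, not uphill. At ωB97M-V/def2-TZVP the median reaction energy for this step's class would be about -5 kcal/mol in place of +0.9 kcal/mol, so over half of the steps counted for it are downhill, not uphill.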